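The forecaster thought at once of a double hydrogen handover: it pictured the amidine giving up two hydrogens through a six-membered ring, with the alkene taking them both. Writing down the structures for myself before going on. The reactants are `C[C:4](C)=[CH2:8]` and `[H]/N=[CH:5]/[NH2:6]`; the products are `C[CH:4](C)[CH3:8]` and `N=[C:5]=[NH:6]`. Reading the drawings side by side: C5-H5 breaks and N6-H6 breaks on the amidine, while C8-H5 forms and C4-H6 forms on the alkene. C4 carries the two methyl groups and C8 is the methylene end. The six reacting atoms, C4, C8, H5, C5, N6 and H6, make up the ring at the saddle point.

Now the reasoning behind the guesses. The forecaster argued that a donor which gives one hydrogen from carbon should be a poor one, since it thought the bond from carbon to hydrogen to be stronger and less polarised than the one from nitrogen. It reasoned that double transfers of this type already cost a good deal, and that the carbon-bound hydrogen would push the cost up further. That is how the forecaster arrived at its expected barrier. On geometry, the forecaster reasoned that the hydrogen on nitrogen would be proton-like and the hydrogen on C5 hydride-like. It expected N6-H6 to be stretched clearly beyond its resting length at the saddle point, and it expected C8-H5 to be only partly made there. On the look of the saddle point, the forecaster reasoned that some release of energy paired with a tall barrier should put the transition state in the central region.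

On to the calculation, geometry before energy. The four bonds to hydrogen in the ring come out as C8-H5 at 1.32 Å and C4-H6 at 1.38 Å and C5-H5 at 1.39 Å and N6-H6 at 1.28 Å at the transition state. For the two new bonds on the alkene side, C4-H6 at the transition state, 1.38 Å, is longer than C8-H5, 1.32 Å. A note on definitions before any bond order: charges are IAO charges and bond orders are Wiberg bond orders in the IAO basis, at B3LYP-D3(BJ)/def2-SVP on the data set's geometries. For the bonds that form, the bond order of C4-H6 at the transition state, 0.42, is smaller than that of C8-H5, 0.53. For the bonds that break, the bond order of N6-H6 at the transition state, 0.48, is larger than that of C5-H5, 0.41. The two heavy-atom bonds of the ring show an N6-C5 bond order of 1.50 at the transition state and a C4-C8 bond order of 1.27. On how far each forming bond has come: C8-H5 stands at 55% of its change in bond order, and C4-H6 stands at 44% of its change in bond order. For the breaking pair: C5-H5 stands at 55% of its change in bond order, and N6-H6 stands at 47% of its change in bond order. Over the whole set, the four forming and breaking bonds have made 50% of their change in bond order on average. The charges on the two moving hydrogens are worth keeping next to the proton and hydride labels above: the calculation gives H6 with a charge of 0.20 e and H5 with a charge of 0.10 e. The two alkene carbons show C4 with a charge of -0.09 e and C8 with a charge of -0.30 e.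

Energies next, and the convention for them: energies are given in electronic energy at B3LYP-D3/TZVP in the gas phase, unless something else is named, and a barrier is counted from the separate reactants, each as the data set optimised it on its own. The energies are the RGD1 data set's own, at B3LYP-D3/TZVP; the set assigned the saddle point to this reaction with a trained classifier and reports no path followed from it at a DFT level; bond orders and charges are ours, at B3LYP-D3(BJ)/def2-SVP on the data set's geometries. The calculation gives a 52.4 kcal/mol barrier in electronic energy at B3LYP-D3/TZVP in the gas phase (above the separate reactants, each as the data set optimised it on its own). Between the two sides it gives a reaction energy of -6.5 kcal/mol in electronic energy at B3LYP-D3/TZVP in the gas phase (between the molecules of the two sides, each as the data set optimised it on its own). For the way back the calculation gives a reverse barrier of 58.9 kcal/mol in electronic energy at B3LYP-D3/TZVP in the gas phase (above the separate products, each as the data set optimised it on its own).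

Verdicts, item by item. On the height of the barrier: the blind forecast of 40.0 kcal/mol for the barrier in electronic energy at B3LYP-D3/TZVP in the gas phase (above the separate reactants, each as the data set optimised it on its own) came out 12.4 kcal/mol too low. On the bond from nitrogen to hydrogen: the blind forecast of 1.30 Å for N6-H6 at the transition state came out 0.02 Å too long, which counts as a hit. On the new bond at the methylene end: the forecast of 1.45 Å for C8-H5 came out 0.13 Å too long, which counts as a hit. On the look of the saddle point: the blind forecast that the transition state would be central holds: this is a central transition state. A second calculation, at the more reliable ωB97M-V/def2-TZVP//B3LYP-D3(BJ)/def2-SVP and with each molecule at its lowest located minimum, gives this step a forward barrier of 60.4 kcal/mol.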